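The ring in which the bonds change has five atoms at the saddle point of this step: `CC1(C)CC(=O)[N-:1][N+:9]1=[CH2:2].C/[CH:4]=[N:8]/C>>CC1(C)CC(=O)[N:1]2[N:9]1[CH2:2][C@H:4](C)[N:8]2C`. As drawn, from left to right, this step is a 1,3-dipolar cycloaddition of an azomethine imine to an imine. This way round is one of two ways in which these two partners could add; calculation alone does not settle which way such partners take in an experiment.

Take the left side first. In `[CH2:2]=[N+:9]1[N-:1]C(=O)CC1(C)C`, the methylene end C2 is double-bonded to N9, which carries the positive charge. N9 is bonded to N1, which carries the negative charge. N1 also holds a carbonyl carbon, and N9 holds a carbon with two methyl groups. In `C/[CH:4]=[N:8]/C`, C4 bears a methyl group and one hydrogen and is double-bonded to N8, which bears a methyl group of its own.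

The two ends of the dipole can now reach the two ends of the imine. Two bonds form, C2-C4 and N1-N8. C2-N9 drops to a single bond, and C4-N8 drops to a single bond. The formal charges on N1 and N9 are gone from the drawn product, `C[C@H:4]1[CH2:2][N:9]2[N:1](C(=O)CC2(C)C)[N:8]1C`, which holds two rings of five atoms that share N1 and N9. The transition state is endo, with the methyl group on C4 pointing to the side of N9, the dipole's middle atom.

The saddle point and the minima on both sides were optimised at B3LYP-D3(BJ)/def2-SVP, in the gas phase. Every other level in this discussion is a single point on those structures. How high is the barrier at the level of the optimisation? What does each of the other levels do to that number? And what happens to the reaction energy?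

Unless something else is named, barriers are counted from the separated molecules and given in electronic energy, in the gas phase, at B3LYP-D3(BJ)/def2-SVP.

The shifts come first, one level at a time. The first stop keeps the basis set of the reference level. With B3LYP-D3(BJ)/def2-SVP as the reference, B3LYP/def2-SVP//B3LYP-D3(BJ)/def2-SVP gives a barrier, counted from the separated molecules, that is 9.1 kcal/mol higher, in electronic energy in the gas phase. The next stop keeps the reference method and changes the basis set. With B3LYP-D3(BJ)/def2-SVP as the reference, B3LYP-D3(BJ)/def2-TZVP//B3LYP-D3(BJ)/def2-SVP gives a barrier, counted from the separated molecules, that is 6.4 kcal/mol higher, in electronic energy in the gas phase. Two single points remain, both with another method, each with its own basis set. With B3LYP-D3(BJ)/def2-SVP as the reference, M06-2X/6-311+G(d,p)//B3LYP-D3(BJ)/def2-SVP gives a barrier, counted from the separated molecules, that is 5.5 kcal/mol higher, in electronic energy in the gas phase. With B3LYP-D3(BJ)/def2-SVP as the reference, M06-2X/def2-TZVP//B3LYP-D3(BJ)/def2-SVP gives a barrier, counted from the separated molecules, that is 8.2 kcal/mol higher, in electronic energy in the gas phase.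

Now the barriers themselves, in the same order of levels, with the reference at the head. Keeping the structures of the saddle point and of the minima on both sides as B3LYP-D3(BJ)/def2-SVP gave them, the barrier in electronic energy above the separated molecules in the gas phase is 17.0 kcal/mol at B3LYP-D3(BJ)/def2-SVP, 26.1 kcal/mol at B3LYP/def2-SVP, 23.4 kcal/mol at B3LYP-D3(BJ)/def2-TZVP, 22.5 kcal/mol at M06-2X/6-311+G(d,p) and 25.2 kcal/mol at M06-2X/def2-TZVP.

The two ends of the path have numbers of their own, and they come here in the same order. The calculation at the reference level arrives at a reaction energy that comes to -12.3 kcal/mol in electronic energy between the separate, relaxed molecules of the two sides at B3LYP-D3(BJ)/def2-SVP in the gas phase. The first single point brings a reaction energy that comes to -3.4 kcal/mol in electronic energy between the separate, relaxed molecules of the two sides at B3LYP/def2-SVP//B3LYP-D3(BJ)/def2-SVP in the gas phase. Next stands a reaction energy that comes to -2.9 kcal/mol in electronic energy between the separate, relaxed molecules of the two sides at B3LYP-D3(BJ)/def2-TZVP//B3LYP-D3(BJ)/def2-SVP in the gas phase. Then come a reaction energy that comes to -12.7 kcal/mol in electronic energy between the separate, relaxed molecules of the two sides at M06-2X/6-311+G(d,p)//B3LYP-D3(BJ)/def2-SVP in the gas phase, and a reaction energy that comes to -10.4 kcal/mol in electronic energy between the separate, relaxed molecules of the two sides at M06-2X/def2-TZVP//B3LYP-D3(BJ)/def2-SVP in the gas phase.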